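Question: how does `[CH:1]#[C:5][C:9](=O)[C@H:4]1C[NH:8]1` break apart into `C1=NC1` and `C=C=C=O`, where along the path does the transition state lie, and how high is the barrier?

The structures as drawn come first. The reactant is a three-membered ring of N8, C4 and an unlabelled methylene carbon. N8 carries the hydrogen H8. C4 carries the ketone carbon C9. C9 is joined in turn to C5, and C5 is joined by a triple bond to the terminal carbon C1, which has a hydrogen of its own. With labels the whole reaction is `O=[C:9]([C:5]#[CH:1])[C@H:4]1C[NH:8]1>>C1[N:8]=[CH:4]1.O=[C:9]=[C:5]=[CH2:1]`. Three bonds are made or cut. C1-H8 forms. N8-H8 breaks. C9-C4 breaks. Within the small ring, C4-N8 rises to a double bond. In the chain, C9-C5 rises to a double bond, and the triple bond between C5 and C1 becomes a double bond. The atoms H8, N8, C4, C9, C5 and C1 make up a ring of six atoms at the transition state.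

What would one expect from the structures alone? The forecaster reasoned that a terminal alkyne carbon should be a poor place to receive a hydrogen. It reasoned that the cumulated fragment with its ketene end should be high in energy, and that the bond from nitrogen to hydrogen should be hard to give up. The forecaster concluded that the transition state should come late and that the barrier should stand above those of ordinary reactions of this type. The forecaster pictured one smooth event with no intermediate. Inside that event it expected the hydrogen transfer to run ahead, and it expected the cut between the ring and the ketone carbon to trail.

Now the path, from the reactant end onward. Two conventions apply: what follows is electronic energy at B3LYP-D3(BJ)/def2-SVP in the gas phase wherever nothing else is named, with each barrier counted from the minimum at the reactant end of the path, and bond orders are Wiberg bond orders in the IAO basis. The thing to look at on the climb is where H8 stands between N8 and C1, and what has become of the link from the ring to the chain. The calculation gives a point on the way: 27% into the stretch of the path in which the bonds change, the electronic energy at B3LYP-D3(BJ)/def2-SVP in the gas phase stands at 28.0 kcal/mol above the minimum at the reactant end of the path; C1-H8 is 1.71 Å long (bond order 0.11), N8-H8 is 1.05 Å long (0.81), C9-C4 is 1.75 Å long (0.77). The next place to look is the top of the profile, with the same three bonds in view. There, 53% into that stretch the energy stands at 48.4 kcal/mol; C1-H8 is 1.23 Å long (bond order 0.60), N8-H8 is 1.46 Å long (0.32), C9-C4 is 1.96 Å long (0.42). On the location of the top, the transition state lies at 53% of the stretch of the path in which the bonds change. On its character: the blind forecast that the transition state would be late holds: judged by how far the bond changes have come, the transition state is late.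

Do the bonds change one after the other? For the hydrogen, C1-H8 reaches half of its change at 47% of the stretch of the path in which the bonds change, and N8-H8 reaches half of its change at 47% of that stretch. For the carbon skeleton, C9-C4 reaches half of its change at 48% of that stretch. On the sequence: the blind forecast that C1-H8 would change before C9-C4 along the path does not hold: along the path C1-H8 and C9-C4 change together. On the form of the path: the forecast that the path would run in one stage holds: along the path the bonds change in one stage.

How high is the top? The calculation on the path's own geometries gives a barrier of 48.4 kcal/mol in electronic energy above the minimum at the reactant end of the path at B3LYP-D3(BJ)/def2-SVP in the gas phase. Single points on the same geometries give a barrier of 58.1 kcal/mol in electronic energy above the minimum at the reactant end of the path at ωB97M-V/def2-TZVP//B3LYP-D3(BJ)/def2-SVP in the gas phase. On the height: the blind forecast of 42.0 kcal/mol for the barrier in electronic energy above the minimum at the reactant end of the path at B3LYP-D3(BJ)/def2-SVP in the gas phase came out 6.4 kcal/mol too low.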